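Let's start with what is on the board. `[CH2:4]=[CH:7]C` carries a methyl group on C7, and C4 is the methylene end of its double bond. In `C=[N:1][CH:5](N)[OH:8]`, C5 holds three groups that matter to us: N1, an amino group, and O8, which bears H8. N1 also has a double bond to a methylene carbon, and that double bond stands on both sides of the arrow.

Now we write the whole change: `C[CH:7]=[CH2:4].C=[N:1][CH:5](N)[OH:8]>>C=[N:1][CH:7](C)[CH3:4].N[CH:5]=[O:8]`. Two bonds form, C4-H8 and C7-N1, and two break, H8-O8 and N1-C5. C5-O8 rises to a double bond, and C7-C4 drops to a single bond. So H8 passes from O8 to C4, and N1 passes from C5 to C7, in the same step. The products are `C=[N:1][CH:7](C)[CH3:4]`, with N1 on C7, and `N[CH:5]=[O:8]`, built around C5 and O8. At the saddle point the reacting atoms form a ring of six atoms.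

The saddle point and the minima on both sides are optimised at B3LYP-D3(BJ)/def2-SVP, and every other level we take up today is a single point on those structures. How high is the barrier? What is the reaction energy? And how far does each number differ from one level to the next?

Unless something else is named, an energy here is an electronic energy at B3LYP-D3(BJ)/def2-SVP in the gas phase, and a barrier is counted from the separated molecules. The calculation finds a barrier in electronic energy above the separated molecules at B3LYP-D3(BJ)/def2-SVP in the gas phase that comes to 36.5 kcal/mol. Between the two sides of the step there is a reaction energy of -26.6 kcal/mol in electronic energy between the separate, relaxed molecules of the two sides at B3LYP-D3(BJ)/def2-SVP in the gas phase. These are the reference numbers for everything else on the board.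

What does the dispersion term contribute to this barrier? Our first single point takes that term off. It comes out with a barrier in electronic energy above the separated molecules at B3LYP/def2-SVP//B3LYP-D3(BJ)/def2-SVP in the gas phase that comes to 43.5 kcal/mol. For the reaction, this single point has a reaction energy of -26.2 kcal/mol in electronic energy between the separate, relaxed molecules of the two sides at B3LYP/def2-SVP//B3LYP-D3(BJ)/def2-SVP in the gas phase. At B3LYP-D3(BJ)/def2-SVP, in electronic energy, the D3(BJ) dispersion term lowers the barrier, counted from the separated molecules, by 7.0 kcal/mol.

Next we change functional and basis set in one move, and we stay on the same structures. What happens to each of our two numbers? This single point arrives at a barrier in electronic energy above the separated molecules at M06-2X/def2-TZVP//B3LYP-D3(BJ)/def2-SVP in the gas phase that comes to 43.3 kcal/mol. Across the reaction it has a reaction energy of -22.0 kcal/mol in electronic energy between the separate, relaxed molecules of the two sides at M06-2X/def2-TZVP//B3LYP-D3(BJ)/def2-SVP in the gas phase. Set against B3LYP-D3(BJ)/def2-SVP, M06-2X/def2-TZVP//B3LYP-D3(BJ)/def2-SVP raises the barrier, counted from the separated molecules, by 6.8 kcal/mol, both in electronic energy in the gas phase.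

One more functional remains, on the same basis set as the level we have just left, and again as a single point. Here we write down a barrier in electronic energy above the separated molecules at ωB97M-V/def2-TZVP//B3LYP-D3(BJ)/def2-SVP in the gas phase that comes to 44.3 kcal/mol. The reaction stands at a reaction energy of -23.4 kcal/mol in electronic energy between the separate, relaxed molecules of the two sides at ωB97M-V/def2-TZVP//B3LYP-D3(BJ)/def2-SVP in the gas phase. Set against B3LYP-D3(BJ)/def2-SVP, ωB97M-V/def2-TZVP//B3LYP-D3(BJ)/def2-SVP raises the barrier, counted from the separated molecules, by 7.8 kcal/mol, both in electronic energy in the gas phase.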